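Next to the palladium sit an aryl ring, a methyl acrylate held through its alkene, and a chelating diphosphine: `[Pd+:5]<-1<-2([c:4]3c(cccc3)/C=C/C(=O)/C=C/c3c(cccc3)Br)(<-[CH2:1]=[CH:2]2C(OC)=O)<-[P:6](CC[P:3]1(C)C)(C)C>>[Pd+:5]<-1<-2([C@@H:2](C(OC)=O)[CH2:1][c:4]32c(cccc3)/C=C/C(/C=C/c2c(cccc2)Br)=O)<-[P:3](C)(C)CC[P:6]1(C)C`. What happens here is the shift of an aryl carbon from cationic palladium to a bound alkene. Arrows mark ligand atoms that lend electrons to the metal, and arrows from neighbouring carbons stand together for one side-on hold. The energies and structures were computed with OrbMol v2, a neural network potential. At the start Pd5 carries bis(dimethylphosphino)ethane. The aryl ring also carries, on its neighbouring ring carbon, a chain of alkene, ketone and alkene that ends in a bromophenyl ring. The complex is a cation with one charge, taken without a counterion. In the drawing C4-C1 forms while Pd5-C1 breaks and Pd5-C4 loosens. C4 stays on Pd5 at the end in a looser hold, drawn as an arrow. At the start C4 stands across Pd5 from P6, at the end C2 from P3; rearranged forms were left out. The alkene starts in the plane of the other ligands, so no turn from an upright form is in the barrier.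

The forecaster had the drawing, the kind of step, the method and a note on the starting form, but no number. The forecaster read the case as electrically favourable: the metal was cationic, and the ester left the alkene electron-poor, with its end carbon C1 a good acceptor. It took the strongly donating P6 to weaken the Pd5-C4 bond, and it reasoned that the aryl pi system could lean toward the alkene and keep some contact with the metal during the shift. It judged that the compact diphosphine added little bulk yet held the alkene less tightly through its strong donation, and that the side chain on the ring added some crowding without altering the picture. Attack at the unsubstituted C1 placed the metal on the ester-bearing carbon, the orientation it favoured, and all this pointed to a moderate barrier. It pictured the top as a compact cyclic arrangement, early to central, with Pd5-C4 stretched only a little as the ipso carbon kept its contact with the metal. The end state traded a carbon-carbon pi bond for a sigma bond and kept only a weak side-on arene contact, so it looked for a moderate release of energy.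

Here is what the calculation found. C4-C1 moves from 2.61 Å at the outset to 2.04 Å at the top and to 1.53 Å at the finish. For C4-C1 at the transition state the guess was 2.03 Å, 0.01 Å too short. Pd5-C4 passes from 2.07 Å at the outset to 2.14 Å at the top. The guess for Pd5-C4 in the transition state, 2.13 Å, lay 0.01 Å too short. Pd5-C1 is 2.33 Å at the outset, 2.33 Å at the top and 2.74 Å at the finish. At the top Pd5-C2 is 2.13 Å, at the finish 2.08 Å. At the outset C2-C1 is 1.36 Å, at the top 1.42 Å, at the finish 1.53 Å. Pd5-P6 moves from 2.39 Å through 2.30 Å at the top to 2.25 Å. Pd5-P3 runs from 2.26 Å at the outset to 2.29 Å at the top and to 2.36 Å at the finish. At the outset the angle P6-Pd5-P3 is 84°, at the top 84°, at the finish 86°. OrbMol v2 was fitted to ωB97M-V/def2-TZVPD, and a small network taught at that level on similar steps corrected its electronic energies. Now for the energetics. Gas-phase electronic energy is meant, counted from the first minimum, unless said otherwise. The step has to climb a 6.0 kcal/mol barrier in electronic energy. The path started from one initial conformer. The guess for the barrier in electronic energy, 14.0 kcal/mol, ended up 8.0 kcal/mol too high. The step ends 14.8 kcal/mol below its start in electronic energy. The guess for the end minus the start in electronic energy, -15.0 kcal/mol, proved 0.2 kcal/mol too low. The finish then sits behind a return barrier of 20.8 kcal/mol in electronic energy. The thermal terms come from the potential without the correction. The step then carries 6.3 kcal/mol as the free energy of activation at 298 K and one atmosphere (low modes treated after Grimme), and in free energy at 298 K, the end minus the start is -13.7 kcal/mol. The remaining steps of the cycle were not computed.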